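Question: what happens to the bonds in `[CH:8]#[N+:1][NH-:2].CNC(=O)[CH:7]=[CH2:5]>>CNC(=O)[C@H:7]1[CH:8]=[N:1][NH:2][CH2:5]1`, and how high is its barrier in each of the settings computed?

One partner, `[CH:8]#[N+:1][NH-:2]`, is a chain of three heavy atoms with nothing but hydrogen on its ends: C8 carries one hydrogen, N2 carries one hydrogen, and N1 in the middle carries none. As drawn, C8 is triple-bonded to N1, N1 bears a formal positive charge, N2 bears a formal negative charge, and a single bond joins N1 and N2. The other partner, `CNC(=O)[CH:7]=[CH2:5]`, has a carbon-carbon double bond between C7 and C5. C5 is a methylene end with two hydrogens and no other group. C7 carries one hydrogen and the carbonyl carbon of the methylamide group, so the one substituent of the double bond stands on C7. The methylamide group is drawn alike on both sides of the arrow.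

The product `CNC(=O)[C@H:7]1[CH:8]=[N:1][NH:2][CH2:5]1` holds a ring of five atoms: C7, C8, N1, N2 and C5, in that order around the ring. Held against this ring, the partners are joined at both ends of the chain: the carbon end meets the substituted carbon of the double bond, and the nitrogen end meets the methylene end. Two bonds form, C8-C7 and N2-C5. The drawn ring keeps a double bond between C8 and N1, N2 keeps its hydrogen, and C7 is a stereocentre with one configuration drawn. The formal charges on N1 and N2 are absent from the product as drawn. At the saddle point the reacting atoms form a ring of five atoms, and the amide carbonyl group is s-cis to the reacting C7-C5 double bond. The remaining part of the question is the barrier.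

Each number in a solvent rests on single points at the gas-phase geometries, in electronic energy at B3LYP-D3(BJ)/def2-SVP, and is set against the gas phase; the barrier is counted from the complex of the two partners; up to 0.5 kcal/mol counts as about the same. For this ring closure the calculation gives a barrier of 11.4 kcal/mol in the gas phase. With the conductor-like model, acetonitrile lowers the barrier by 0.6 kcal/mol; toluene lowers it by 0.3 kcal/mol: the second counts as about the same as in the gas phase. With SMD, acetonitrile lowers the barrier by 0.5 kcal/mol; toluene lowers it by 0.4 kcal/mol: both count as about the same as in the gas phase. For each solvent the two continuum models, the conductor-like one and SMD, give barriers within 0.5 kcal/mol of each other. Charges are IAO charges. The labelled atoms are C8, N1 and N2 of the three-atom chain and C7 and C5 of the double bond, where C8-C7 and N2-C5 form, C8-N1 drops to a double bond and C7-C5 drops to a single bond. At the transition state the labelled atoms bear 0.23 e less charge, signs aside, than at the reactant end of the path. Take 100 steps computed alike whose labelled atoms bear over 0.10 e less charge, signs aside, at the transition state: acetonitrile in the conductor-like model lowers the barrier in 31 of them, leaves it about the same in 36 and raises it in 33; this step is among the 31 with the lower barrier; in SMD acetonitrile leaves this step's barrier about the same.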